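`F/[CH:3]=[CH:5]/[CH:6]=[CH2:7].C[N:9]=[O:2]>>C[N:9]1[C@@H:3](F)[CH:5]=[CH:6][CH2:7][O:2]1`

`[CH2:3]=[CH:5][CH:6]=[CH2:7].C[N:9]=[O:2]>>C[N:9]1[CH2:3][CH:5]=[CH:6][CH2:7][O:2]1`

Taken from left to right as drawn, the one reaction is a hetero-Diels-Alder reaction of a diene with a heterodienophile and so is the other.

One atom separates the two drawings: the fluoro member has a fluorine on C3 where the hydrogen member has a hydrogen. The left-hand side of each reaction holds two molecules, an open diene with the carbon chain C3, C5, C6, C7 and a nitroso compound with a methyl group on N9. The right-hand side holds one molecule, a six-membered ring of N9, C3, C5, C6, C7 and O2. C3-N9 forms and C7-O2 closes the ring. C3-C5 drops to a single bond, C6-C7 drops to a single bond, N9-O2 drops to a single bond, and C5-C6 rises to a double bond. On the left-hand side the fluorine sits on C3, an end carbon of the diene and an atom whose bonds change. On the right-hand side it sits on that same C3, now a ring carbon bonded to N9. The hydrogen of the hydrogen member occupies the same place on each side.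

Either member's reaction energy is a difference between the separate, relaxed molecules of the two sides: right-hand side less left-hand side; a difference of 1.0 kcal/mol or less is too close to call; above that, the lower reaction energy is the more negative or less positive one; the four reaction energies are electronic energies, computed for the gas phase; at neither level is a structure relaxed again: reactants and products stand as optimised at B3LYP-D3(BJ)/def2-SVP. At B3LYP-D3(BJ)/def2-SVP the fluoro member shows a reaction energy of -40.5 kcal/mol, the hydrogen member one of -36.1 kcal/mol; the fluoro member's reaction energy is the lower of the two, by 4.4 kcal/mol. At B3LYP-D3(BJ)/def2-TZVP the reaction energy of the fluoro member is -33.5 kcal/mol and that of the hydrogen member -28.9 kcal/mol; the two differ by 4.6 kcal/mol, with the fluoro member the lower. The difference, the hydrogen member's reaction energy less the fluoro member's, is what a formal exchange would cost or give: the hydrogen member's reaction forwards together with the fluoro member's backwards. Between B3LYP-D3(BJ)/def2-SVP and B3LYP-D3(BJ)/def2-TZVP the shifts in reaction energy are +7.0 kcal/mol for the fluoro member, +7.2 kcal/mol for the hydrogen member; the difference between the two changes by 0.2 kcal/mol, from +4.4 kcal/mol to +4.6 kcal/mol. From 530 reactions of this class 527 pairs were formed and counted: a pair's difference changes by a median of 0.4 kcal/mol, against 6.7 kcal/mol for a reaction energy alone, both as sizes; in eight pairs out of ten the change is 1.0 kcal/mol or less; a lower member is named at B3LYP-D3(BJ)/def2-SVP in 381 pairs; at B3LYP-D3(BJ)/def2-TZVP that member stays lower in 360, gives way in 2, and the call is too close in 19; this pair was itself counted. For a pair of the class that was not counted, no correction is applied: the difference at B3LYP-D3(BJ)/def2-SVP is taken over at B3LYP-D3(BJ)/def2-TZVP, and eight times out of ten that misses by 1.0 kcal/mol or less; of the 381 ranked pairs the ranking survives in 360; for a single reaction energy the median shift is 6.7 kcal/mol, two times the difference's 0.4 kcal/mol or more; whether either level is right in itself, these counts do not say. In this pair the difference changes by 0.2 kcal/mol, within the rule's 1.0 kcal/mol; at B3LYP-D3(BJ)/def2-SVP as at B3LYP-D3(BJ)/def2-TZVP, the lower reaction energy belongs to the fluoro member.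

How often such an estimate holds was counted on some computed cases of the class; for further cases it may hold less often.

For steps of this kind the more reliable ωB97M-V/def2-TZVP puts the reaction energy about 8 kcal/mol lower than B3LYP-D3(BJ)/def2-TZVP does.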